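Notes to self on a fragmentation with a four-atom ring at the saddle point. The forecaster could see the drawn structures, the list of changing bonds and what was being asked. It could see no computed length, bond order or energy.

The structures. The reactant is `C#[C:9][CH2:3][N:8](O)[C:4](C)=O`. The methylene carbon C3 carries the alkynyl carbon C9 and the nitrogen N8. N8 also bears a hydroxyl group and the acyl carbon C4, which has a methyl group and the carbonyl oxygen. The products are `O[N:8]=[CH2:3]` and `C#[C:9][C:4](C)=O`. Setting the two sides next to each other: C3-C9 breaks, N8-C4 breaks, C4-C9 forms, and C3-N8 rises to a double bond. The reacting atoms C3, N8, C4 and C9 form a ring of four atoms at the transition state.

Now the forecast. The forecaster reasoned that a four-centre exchange of sigma bonds should be costly. It argued that a strong bond between the methylene carbon and the alkynyl carbon would have to be given up. It also expected the amide stabilisation to be given up. The forecaster thought that some features could ease the cost. In the forecaster's view the alkynyl carbon could bridge with its pi system, and the forecaster pictured the acyl carbon accepting it as in an addition to a carbonyl group. It reasoned that the hydroxyl group on nitrogen would weaken the amide somewhat and help the growing oxime. Even so, the forecaster expected a barrier on the costly side. On geometry, the forecaster pictured the migrating carbon between its old and its new partner. The old bond was expected to be stretched strongly, and the new bond was expected to be partly made. The forecaster judged that this stretching, with a reaction thought to cost energy, should put the transition state on the product side, and it guessed late.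

The RGD1 data set reports no path followed from this saddle point at a DFT level; it assigned the saddle point to this reaction with a trained classifier. The saddle point and the energies are the set's: electronic energies at B3LYP-D3/TZVP in the gas phase, each side as the set optimised it, each molecule on its own. Ours, at B3LYP-D3(BJ)/def2-SVP on the set's geometries, are the bond orders (Wiberg, IAO basis) and the IAO charges.

Geometry comes up next in these notes. For the new bond the optimised saddle point has C4-C9 measuring 1.83 Å at the transition state. The forecast of 1.95 Å for C4-C9 was 0.12 Å too long, which counts as a hit. The old bond of the migrating carbon shows up as C3-C9 measuring 1.84 Å. On that distance, the forecast of 2.20 Å for C3-C9 was 0.36 Å too long. The third ring bond, the amide one, appears as N8-C4 measuring 1.91 Å, and C3-N8 carries a bond order of 1.30 for C3-N8.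

How far has each bond come in bond order? For the pair at the migrating carbon: C4-C9 has made 49% of its change in bond order, and C3-C9 has made 50% of its change in bond order. For the amide bond, N8-C4 has made 62% of its change in bond order. On average the three forming and breaking bonds stand at 54% of their change in bond order. Worth noting beside that is a synchronicity of 0.93 at the transition state. As to where the saddle point stands between the two sides, the blind forecast that the transition state would be late does not hold: the saddle point is central.

Energies to finish. The step comes with a reaction energy of 22.1 kcal/mol. For the back reaction there is a 60.1 kcal/mol reverse barrier above the separate products. In the forward direction the calculation gives a barrier of 82.2 kcal/mol above the reactant. The blind forecast of 85.0 kcal/mol for the barrier was 2.8 kcal/mol too high.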